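In `C[CH2:9][CH2:8][OH:4].[H]/[N:1]=[CH:5]\N>>[O:4]=[CH2:8].C[CH2:9][CH:5](N)[NH2:1]`, C9-C5 and H4-N1 have to form, and C8-C9 and O4-H4 have to break. The steps of its class are taken from two public data sets and computed anew: those in which the same pattern of bonds between the same elements forms, breaks and changes in order. One reactant, `C[CH2:9][CH2:8][OH:4]`, is a straight-chain primary alcohol of three carbons. O4 is its hydroxyl oxygen and carries H4. C8 is the carbinol carbon and bears O4, two hydrogens and C9. C9 is a methylene carbon, bonded to C8 and to the terminal methyl group. The other reactant, `[H]/[N:1]=[CH:5]\N`, is formamidine. C5 carries one hydrogen, an amino group and a double bond to N1, and N1 carries one hydrogen. The carbon chain of the alcohol is cut between C8 and C9: C8-C9 breaks and C9-C5 forms, so the ethyl fragment made up of C9 and its methyl group passes from C8 to C5. H4 passes from oxygen to nitrogen: O4-H4 breaks and H4-N1 forms. C8-O4 rises to a double bond, and C5-N1 drops to a single bond. At the saddle point the reacting atoms form a ring of six atoms, running through O4, H4, N1, C5, C9 and C8. One product is formaldehyde, `[O:4]=[CH2:8]`, in which C8 now bears two hydrogens and the doubly bonded O4. The other is the geminal diamine `C[CH2:9][CH:5](N)[NH2:1]`, in which C5 now bears the ethyl group beside its hydrogen and its original amino group, and N1 is a second amino group that holds the former H4. The geometries come from B3LYP-D3(BJ)/def2-SVP; the barriers, electronic energies in the gas phase, count from the separated molecules. From M06-2X/def2-TZVP to ωB97M-V/def2-TZVP this step's barrier goes from 64.9 kcal/mol to 65.0 kcal/mol: by +0.1 kcal/mol. That move has a median of +0.6 kcal/mol in its class (130 steps computed alike) and runs from -0.6 kcal/mol to +1.4 kcal/mol in eight of ten: this step lies inside that span. In eight of ten or more of these steps the class's median, added to the barrier at M06-2X/def2-TZVP, gave the barrier at ωB97M-V/def2-TZVP to within 1.2 kcal/mol: on a next step of the class computed alike allow for that much. This step's own sum, 65.5 kcal/mol, misses its barrier at ωB97M-V/def2-TZVP by 0.5 kcal/mol: within the allowance; taken as it is, the barrier at M06-2X/def2-TZVP misses that at ωB97M-V/def2-TZVP by 0.1 kcal/mol; this step is one of the 130 steps counted.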